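`C[C:4](=[CH2:7])[O:3][CH2:2]/[CH:1]=[CH:6]/c1ccc(Br)cc1`

C4 carries a methyl group and is bonded to O3 and to the methylene end C7. C6 carries a bromophenyl ring and is double-bonded to C1. C2 is a methylene group between C1 and O3. The reaction as drawn is `C[C:4](=[CH2:7])[O:3][CH2:2]/[CH:1]=[CH:6]/c1ccc(Br)cc1>>C[C:4]([CH2:7][C@H:6](c1ccc(Br)cc1)[CH:1]=[CH2:2])=[O:3]`.

As drawn, from left to right, this step is a Claisen-type [3,3]-sigmatropic rearrangement of an allyl vinyl or allyl aryl ether, sulfide or amine.

C7-C6 forms and O3-C2 breaks in the same step, while C4-O3 rises to a double bond, C2-C1 rises to a double bond, C7-C4 drops to a single bond and C1-C6 drops to a single bond. At the saddle point the reacting atoms form a ring of six atoms, in a boat.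

The forecaster expected the methyl group on C4 to lower the barrier slightly. The forecaster reasoned that the aryl group on C6 would raise the cost of pyramidalizing C6. It expected the boat to lie above a chair. The forecaster reasoned that turning a carbon-carbon double bond and an enol ether into a carbon-oxygen double bond would be a strong gain. It expected the loss of aryl conjugation at C6 to eat into that gain.

Now for the energies: energies are given in electronic energy at ωB97M-V/def2-TZVP//B3LYP-D3(BJ)/def2-SVP in the gas phase and a barrier is counted from the reactant at its lowest located minimum, unless something else is named. The climb to the saddle point comes out as a barrier of 35.4 kcal/mol in electronic energy above the reactant at its lowest located minimum at ωB97M-V/def2-TZVP//B3LYP-D3(BJ)/def2-SVP in the gas phase. The blind forecast of 31.0 kcal/mol for the barrier in electronic energy above the reactant at its lowest located minimum at ωB97M-V/def2-TZVP//B3LYP-D3(BJ)/def2-SVP in the gas phase proved 4.4 kcal/mol too low.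

Zero-point energy is the energy of vibration that a molecule keeps even at absolute zero. With that term in the count, the climb stands at a barrier of 33.7 kcal/mol in electronic energy with zero-point energy above the reactant at its lowest located minimum at ωB97M-V/def2-TZVP//B3LYP-D3(BJ)/def2-SVP in the gas phase. Enthalpy puts it at a barrier of 33.4 kcal/mol in enthalpy above the reactant at its lowest located minimum at ωB97M-V/def2-TZVP//B3LYP-D3(BJ)/def2-SVP in the gas phase. Free energy comes next, with a barrier of 34.8 kcal/mol in free energy (harmonic, 1 atm) above the reactant at its lowest located minimum at ωB97M-V/def2-TZVP//B3LYP-D3(BJ)/def2-SVP in the gas phase. A different treatment of the low modes gives a barrier of 34.4 kcal/mol in free energy (low modes after Grimme, 1 atm) above the reactant at its lowest located minimum at ωB97M-V/def2-TZVP//B3LYP-D3(BJ)/def2-SVP in the gas phase. The change of standard state gives a barrier of 34.4 kcal/mol in free energy (low modes after Grimme, 1 M) above the reactant at its lowest located minimum at ωB97M-V/def2-TZVP//B3LYP-D3(BJ)/def2-SVP in the gas phase.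

The structures can also be kept while the method changes. Level after level on the same structures (the saddle point and the minima on both sides, from B3LYP-D3(BJ)/def2-SVP), the barrier in electronic energy above the reactant at its lowest located minimum in the gas phase reads 28.5 kcal/mol at B3LYP-D3(BJ)/def2-SVP, 32.7 kcal/mol at B3LYP/6-31G(d), 36.2 kcal/mol at ωB97X-D/def2-SVP, 35.0 kcal/mol at ωB97X-D/def2-TZVP and 35.4 kcal/mol at ωB97M-V/def2-TZVP. Set out as shifts, with B3LYP-D3(BJ)/def2-SVP as the reference, B3LYP/6-31G(d)//B3LYP-D3(BJ)/def2-SVP gives a barrier, counted from the reactant at its lowest located minimum, that is 4.2 kcal/mol higher, in electronic energy in the gas phase. Next in the row, with B3LYP-D3(BJ)/def2-SVP as the reference, ωB97X-D/def2-SVP//B3LYP-D3(BJ)/def2-SVP gives a barrier, counted from the reactant at its lowest located minimum, that is 7.7 kcal/mol higher, in electronic energy in the gas phase. Third in the row, with B3LYP-D3(BJ)/def2-SVP as the reference, ωB97X-D/def2-TZVP//B3LYP-D3(BJ)/def2-SVP gives a barrier, counted from the reactant at its lowest located minimum, that is 6.5 kcal/mol higher, in electronic energy in the gas phase.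

Solvent comes last, and at B3LYP-D3(BJ)/def2-SVP, in electronic energy, a conductor-like polarizable continuum model of acetonitrile in place of the gas phase lowers the barrier, counted from the reactant at its lowest located minimum, by 1.6 kcal/mol. Next, at B3LYP-D3(BJ)/def2-SVP, in electronic energy, the SMD (solvation model based on density) continuum model of acetonitrile in place of the gas phase moves the barrier, counted from the reactant at its lowest located minimum, by 0.7 kcal/mol: the two values count as about the same. Then, at B3LYP-D3(BJ)/def2-SVP, in electronic energy, a conductor-like polarizable continuum model of toluene in place of the gas phase moves the barrier, counted from the reactant at its lowest located minimum, by 0.8 kcal/mol: the two values count as about the same. Finally, at B3LYP-D3(BJ)/def2-SVP, in electronic energy, the SMD (solvation model based on density) continuum model of toluene in place of the gas phase moves the barrier, counted from the reactant at its lowest located minimum, by 0.1 kcal/mol: the two values count as about the same.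

That leaves the far side of the saddle point. The path ends on a reaction energy of -14.3 kcal/mol in electronic energy between the minima at the two ends of the path at B3LYP-D3(BJ)/def2-SVP in the gas phase. The same path shows a reaction energy of -15.8 kcal/mol in electronic energy between the minima at the two ends of the path at ωB97M-V/def2-TZVP//B3LYP-D3(BJ)/def2-SVP in the gas phase. The step also has a reaction energy of -17.6 kcal/mol in electronic energy between the reactant and the product, each at its lowest located minimum at ωB97M-V/def2-TZVP//B3LYP-D3(BJ)/def2-SVP in the gas phase. The blind forecast of -13.0 kcal/mol for the reaction energy in electronic energy between the reactant and the product, each at its lowest located minimum at ωB97M-V/def2-TZVP//B3LYP-D3(BJ)/def2-SVP in the gas phase proved 4.6 kcal/mol too high.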